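Read the drawings before any energy. The azide `C[N:2]=[N+:7]=[N-:5]` has a methyl group on N2, nothing on the end nitrogen N5, and N7 in the middle between them. The alkyne `Clc1ccc([C:3]#[CH:6])cc1` has a chlorophenyl ring on C3 and a hydrogen on C6, with the chlorine on the ring position opposite the triple bond. Those two groups, methyl and aryl, are what a chemist looks at here, each standing directly on an atom that has to react. The reacting ends can meet in two ways, and both ways give a new five-membered ring containing N2, N7, N5, C3 and C6.

One way is drawn as `C[N:2]=[N+:7]=[N-:5].Clc1ccc([C:3]#[CH:6])cc1>>C[n:2]1[n:7][n:5][cH:6][c:3]1-c1ccc(Cl)cc1`. Here N2-C3 and N5-C6 form, and the ring that comes out is `Cn1nncc1-c1ccc(Cl)cc1`, with the methyl and aryl groups on neighbouring ring atoms. The other way is `C[N:2]=[N+:7]=[N-:5].Clc1ccc([C:3]#[CH:6])cc1>>C[n:2]1[n:7][n:5][c:3](-c2ccc(Cl)cc2)[cH:6]1`. Here N2-C6 and N5-C3 form, and the ring that comes out is `C[n:2]1[cH:6][c:3](-c2ccc(Cl)cc2)[n:5][n:7]1`, where N2 with its methyl group is bonded to the carbon with the hydrogen, and the aryl carbon is bonded to the bare N5. The names of the two paths say this in words: substituted carbon at substituted nitrogen, and substituted carbon at terminal nitrogen.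

The forecaster mistook N5 for the nucleophilic end of the azide, which is in fact the substituted nitrogen N2, and reasoned that C3 would be the slightly electrophilic carbon. It thought that pairing N5 with C6 and N2 with C3 would be slightly favoured on electronic grounds. The forecaster expected that the same pairing would bring the methyl group on N2 close to the aryl ring on C3 at some cost. It reasoned that the other pairing would ease that contact. The forecaster judged that the two effects would pull in opposite directions and that both would be weak. The forecaster expected that the two barriers would be nearly the same, with a marginal edge for the substituted carbon at terminal nitrogen path.

Unless something else is named, barriers are counted from the separated molecules and given in electronic energy, in the gas phase, at ωB97M-V/def2-TZVP//B3LYP-D3(BJ)/def2-SVP. The blind forecast that the two barriers would come out about the same does not hold: the barrier in electronic energy above the separated molecules at ωB97M-V/def2-TZVP//B3LYP-D3(BJ)/def2-SVP in the gas phase on the substituted carbon at terminal nitrogen path, 20.2 kcal/mol, is higher than that on the substituted carbon at substituted nitrogen path, 19.0 kcal/mol. On the size of the gap, the blind forecast of 0.5 kcal/mol for the gap between the two barriers in electronic energy above the separated molecules at ωB97M-V/def2-TZVP//B3LYP-D3(BJ)/def2-SVP in the gas phase came out 0.7 kcal/mol too small. Side by side, the barrier in electronic energy above the separated molecules at ωB97M-V/def2-TZVP//B3LYP-D3(BJ)/def2-SVP in the gas phase of the substituted carbon at terminal nitrogen path lies 1.2 kcal/mol above that of the substituted carbon at substituted nitrogen path. The substituted carbon at substituted nitrogen path is favoured over the substituted carbon at terminal nitrogen path, of the paths computed.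

Next come the two transition states, each with a ring of five reacting atoms. The bond orders are of Wiberg's kind, in the IAO basis, at B3LYP-D3(BJ)/def2-SVP. Take the path that joins N2 to C3 and N5 to C6: N2-C3 has covered 20% of the way to its product bond order at the transition state of the substituted carbon at substituted nitrogen path, and N5-C6 has covered 24% of the way to its product bond order. At the transition state of the substituted carbon at substituted nitrogen path, N5-C6 and N2-C3 are about equally far along. The other path joins N2 to C6 and N5 to C3, and there N2-C6 has covered 23% of the way to its product bond order at the transition state of the substituted carbon at terminal nitrogen path, and N5-C3 has covered 20% of the way to its product bond order. N2-C6 and N5-C3 are about equally far along at the transition state of the substituted carbon at terminal nitrogen path.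

Where along the road does each saddle point sit? The transition state is early in both paths. Set next to each other, the two paths are about the same in the mean share of their change in bond order that the two forming bonds have made and the synchronicity, all at the transition state.

Turning to the two rings that come out, the reaction energy in electronic energy between the separate, relaxed molecules of the two sides at ωB97M-V/def2-TZVP//B3LYP-D3(BJ)/def2-SVP in the gas phase on the substituted carbon at substituted nitrogen path, -74.2 kcal/mol, is higher than that on the substituted carbon at terminal nitrogen path, -76.2 kcal/mol. For the same two saddle points, the barrier in electronic energy above the separated molecules at B3LYP-D3(BJ)/def2-SVP in the gas phase on the substituted carbon at terminal nitrogen path, 14.8 kcal/mol, is higher than that on the substituted carbon at substituted nitrogen path, 13.4 kcal/mol.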